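`C1CCC(CC1)C[C@@H:5]1[N:4]([CH2:6]Cn2c1nc(c2)-c1ccccc1)[C:2](=[O:1])[CH2:3]CS`

The moving part is the C2-N4 bond, which joins the carbonyl carbon of an amide to a ring nitrogen. The whole molecule reads `C1CCC(CC1)C[C@@H:5]1[N:4]([CH2:6]Cn2c1nc(c2)-c1ccccc1)[C:2](=[O:1])[CH2:3]CS`. No bond forms or breaks: this is a turn about the bond from carbon to nitrogen in a tertiary amide. On the acyl end of the axis, C2 holds O1 and the methylene C3, and C3 leads through another methylene to a terminal thiol. On the nitrogen end, N4 belongs to a piperazine ring fused to an imidazole, with C5 and C6 as its ring neighbours. C6 is a methylene, joined onward to another methylene on an imidazole nitrogen. C5 is a stereocentre that carries a cyclohexylmethyl group and bonds directly to an imidazole carbon, and a phenyl group sits on the far edge of that imidazole. Coordinates and energies were taken from the neural network potential OrbMol v2. The drawing leaves several questions open. Which ring neighbour of N4 faces O1 at each stage? Does N4 keep its three bonds in one plane during the turn, or does it pucker? How far does C2-N4 stretch on the way over? Do the other bonds at C2 respond as well? How much energy does the passage cost, and which form lies lower?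

The torsions give the course of the motion. Before the turn C6 stands on the side of O1, and after the turn C5 does. The torsion angle O1-C2-N4-C6 moves from about -5° before the turn to 74° at the saddle and to about 170° after the turn. Before the turn the torsion O1-C2-N4-C5 is about -175°, at the transition state -57°, after the turn about 0°. At the transition state C6 and C5 straddle the carbonyl plane and lean toward O1. The nitrogen and its bonds come next. At the transition state the sum of the three bond angles at N4 comes to about 340°; it is 359° before the turn and 359° after the turn. C2-N4 is 1.44 Å in the transition state, against 1.36 Å before the turn and 1.36 Å after the turn. The remaining bonds at C2 complete the geometry. Before the turn C2-O1 is 1.22 Å, at the transition state 1.21 Å, after the turn 1.22 Å. Before the turn C2-C3 is 1.52 Å, at the transition state 1.50 Å, after the turn 1.52 Å.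

Counting starts at the starting form, in gas-phase electronic energy. The passage runs over a saddle point 19.1 kcal/mol above the start. The path was traced from a single initial conformer. The end lies 1.6 kcal/mol above the start, leaving 17.5 kcal/mol for the reverse step. OrbMol v2 imitates ωB97M-V with def2-TZVPD. The route followed here is a single passage of C2-N4 from the first form to the second. Just one of the two paths over the top was computed.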